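`C[Si:2](C)(C)[N:9]1CC[C@@H](C(F)(F)F)[C:3]1=[O:6]>>C[Si:2](C)(C)[O:6][C:3]1=[N:9]CC[C@H]1C(F)(F)F`

`C[Si:2](C)(C)[N:9]1CCC[C:3]1=[O:6]>>C[Si:2](C)(C)[O:6][C:3]1=[N:9]CCC1`

Read from left to right, both reactions drawn here are of one class: each is a 1,3-shift of a silyl group from nitrogen to oxygen.

Both reactions start from a lactam with a trimethylsilyl group on its ring nitrogen, and neither opens the ring. Each reactant has a five-membered ring of one nitrogen and four carbons, one of these carbons being a carbonyl carbon. In the trifluoromethyl member and the hydrogen member alike, N9 carries the silicon atom Si2 and is bonded to the carbonyl carbon C3, which carries O6. Si2 keeps its three methyl groups. In both members the Si2-O6 bond forms and the Si2-N9 bond breaks. N9-C3 rises to a double bond, and C3-O6 drops to a single bond.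

The members differ at the ring carbon bonded to C3. In the hydrogen member this carbon is a methylene with two hydrogens; in the trifluoromethyl member the trifluoromethyl group stands in place of one of them. The group thus sits next to C3 and on no atom that gains or loses a bond. The two ring carbons between that carbon and N9 are methylenes in both members. Each product is a cyclic imine with a trimethylsilyloxy group on C3, and the trifluoromethyl member's product still bears its group on the carbon next to C3.

Each structure is the one optimised at B3LYP-D3(BJ)/def2-SVP, whatever the level of its energy; no lower barrier is named where the two lie within 1.0 kcal/mol; for either member a barrier is the height above the reactant at its lowest located minimum; all barriers here are electronic energies in the gas phase. At B3LYP-D3(BJ)/def2-SVP, the trifluoromethyl member has a barrier of 28.4 kcal/mol and the hydrogen member one of 27.6 kcal/mol; at 0.8 kcal/mol apart the two are too close to call. At B3LYP-D3(BJ)/def2-TZVP one finds a barrier of 28.0 kcal/mol for the trifluoromethyl member and of 26.9 kcal/mol for the hydrogen member: the hydrogen member has the lower barrier, by 1.1 kcal/mol. Going from B3LYP-D3(BJ)/def2-SVP to B3LYP-D3(BJ)/def2-TZVP, the barrier of the trifluoromethyl member moves by -0.4 kcal/mol, that of the hydrogen member by -0.7 kcal/mol; with its sign, as the hydrogen member's barrier less the trifluoromethyl member's, the gap reads -0.8 kcal/mol and then -1.1 kcal/mol: a move of 0.3 kcal/mol. Across 244 counted pairs of 171 reactions in this class, a barrier's move has a median size of 0.5 kcal/mol, a gap's move one of 0.2 kcal/mol, and eight of ten gaps move by no more than 0.4 kcal/mol; among the 162 pairs with a called gap at B3LYP-D3(BJ)/def2-SVP the order is the same at B3LYP-D3(BJ)/def2-TZVP for 150, the other way round for none and too close to call for 12; this pair is one of those counted. Where a further pair of the class comes in, the gap at B3LYP-D3(BJ)/def2-TZVP is estimated as the gap at B3LYP-D3(BJ)/def2-SVP, plus or minus 0.4 kcal/mol in eight cases of ten; a single barrier is another matter: its median move, 0.5 kcal/mol, is at least twice the gap's, 0.2 kcal/mol; none of these numbers says how accurate either level is. Here the gap moves by 0.3 kcal/mol, which is within the allowance of 0.4 kcal/mol; too close to call at B3LYP-D3(BJ)/def2-SVP, the pair's order is called at B3LYP-D3(BJ)/def2-TZVP: the hydrogen member has the lower barrier.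

How often such an estimate holds was counted on some computed cases of the class; for further cases it may hold less often.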